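`CC(=O)c1ccc([C@:2]2(C(F)(F)F)[CH2:3][C:8](=O)[O:6]2)cc1`

Start at C2, the ring carbon that carries the substituents. It has no hydrogen: it bears a trifluoromethyl group, a phenyl ring with an acetyl group at the para position, the ring oxygen O6 and the ring methylene C3. C2 is also the one stereocentre in the molecule as drawn. Next door, C3 is a plain methylene with two hydrogens, and it is bonded to C2 and to the carbonyl carbon C8. C8 is bonded to C3, to O6 and to its own carbonyl oxygen, which carries no label. O6 links C8 back to C2, so the ring runs C2, C3, C8, O6, and the starting material is a four-membered lactone.

Drawn out, the reaction is `CC(=O)c1ccc([C@:2]2(C(F)(F)F)[CH2:3][C:8](=O)[O:6]2)cc1>>CC(=O)c1ccc([C:2](C(F)(F)F)=[CH2:3])cc1.O=[C:8]=[O:6]`. One molecule stands on the left and two on the right: an alkene and carbon dioxide. Now go through the ring bond by bond. C3-C8 breaks. C2-O6 breaks. That opens the ring at two places, and the ring atoms part into two pairs: C2 with C3, and C8 with O6. C3-C2 rises to a double bond, which gives the alkene, with the trifluoromethyl group and the acetyl-bearing phenyl ring both on C2. The two hydrogens stay on C3, which becomes the methylene end of that alkene, and the product has no stereocentre. O6-C8 rises to a double bond, and with the carbonyl oxygen on C8 this makes carbon dioxide. No hydrogen moves, and no two atoms that were apart in the ring become bonded. The acetyl group and the trifluoromethyl group come through with their bonds as drawn. How high is the barrier for this ring to split into those two molecules?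

Energies are electronic, at B3LYP-D3(BJ)/def2-SVP; the barrier is counted from the minimum at the reactant end of the path; each number in a solvent rests on single points at the gas-phase geometries and is set against the gas phase; 0.5 kcal/mol or less counts as about the same. For this split, the calculation finds a barrier of 38.2 kcal/mol in the gas phase. Acetonitrile lowers the barrier by 3.2 kcal/mol in the conductor-like model and lowers it by 3.1 kcal/mol in SMD. Toluene lowers the barrier by 1.7 kcal/mol in the conductor-like model and lowers it by 1.6 kcal/mol in SMD. In the conductor-like model the barrier comes out 1.5 kcal/mol lower in acetonitrile than in toluene. Charges are IAO charges. The labelled atoms are C2, C3, C8 and O6, the ring atoms of the lactone as drawn: C3-C8 and C2-O6 break, and C3-C2 and O6-C8 rise to double bonds. At the transition state the labelled atoms bear 0.21 e more charge, signs aside, than at the reactant end of the path. Take 100 steps computed alike whose labelled atoms bear over 0.10 e more charge, signs aside, at the transition state: acetonitrile in the conductor-like model lowers the barrier in 62 of them, leaves it about the same in 21 and raises it in 17; this step is among the 62 with the lower barrier; in SMD acetonitrile lowers this step's barrier. B3LYP-D3(BJ)/def2-SVP puts this step's gas-phase barrier too low: on the same geometries ωB97M-V/def2-TZVP gives 46.3 kcal/mol.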